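Start with the groups on the reacting atoms in `C[C:8](C[C:7](O)=[O:1])=[C:4]=O>>C[C@@:8]12C[C@:7]1(O)[O:1][C:4]2=O`: C8 carries a methyl group and a methylene group, C7 carries a hydroxyl group, and that same methylene links C8 to C7. This step is classed by the bonds that change in it: a carbon-carbon bond forms, a carbon-oxygen bond forms, a carbon-carbon double bond becomes a single bond and a carbon-oxygen double bond becomes a single bond; the other members are steps that start from one molecule, taken from a public data set and computed anew, that share this pattern. In the steps of one class the same bonds change and the same ones share an atom; the members have at most 9 non-hydrogen atoms. What is the reactant, then? It is one molecule with two functional groups: a ketene, in which C8 is double-bonded to C4 and C4 to its oxygen, and a carboxylic acid, whose carbonyl oxygen is O1. Which bonds must change? Two bonds form: C7-C8 joins the acid carbon to the substituted ketene carbon, and C4-O1 joins the central ketene carbon to the carbonyl oxygen of the acid. C8-C4 drops to a single bond, and C7-O1 drops to a single bond. And the product? It is a bicycle, in which a three-membered carbocycle and a four-membered lactone share the new C7-C8 bond. C7 now bears the hydroxyl group and four single bonds in all, C8 is a quaternary carbon with its methyl group, and C4 is the lactone carbonyl carbon, bonded to O1. The geometries come from B3LYP-D3(BJ)/def2-SVP; the barriers, electronic energies in the gas phase, count from the minimum at the reactant end of the path. At B3LYP-D3(BJ)/def2-SVP this step's barrier is 40.1 kcal/mol, at ωB97M-V/def2-TZVP 39.4 kcal/mol: a move by -0.7 kcal/mol. Its class, 118 steps computed alike, has a median of -2.7 kcal/mol for that change, with eight of ten from -4.7 kcal/mol to -1.2 kcal/mol: this step lies over the upper end of that span. With the median of the class added, the barrier at B3LYP-D3(BJ)/def2-SVP met the one at ωB97M-V/def2-TZVP within 2.0 kcal/mol in eight of ten or more of the counted steps; the same sum and allowance serve for a next step computed alike. If nothing is added, this step's barrier at B3LYP-D3(BJ)/def2-SVP is 0.7 kcal/mol off the one at ωB97M-V/def2-TZVP; with the median added the sum reads 37.4 kcal/mol and misses by 2.0 kcal/mol: within the allowance; for this one step adding the median widens the miss; that allowance is the span's longer side from the median: a step can lie beyond the end nearer the median and within the allowance. This step is itself among the 118 steps counted.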